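`C[C:1]#[N+:3][S-:6].FC(F)(F)Oc1ccc([C:2]#[N:8])cc1`

Note to self, reading the drawing. C1 carries a methyl group, and C2 carries a benzene ring that has a trifluoromethoxy group para to C2. Next to C1 stands N3, with a formal plus charge, and next to N3 stands the terminal sulfur S6, with a formal minus charge. N8 is the terminal nitrogen on C2 and carries no substituent. The reaction as drawn: `C[C:1]#[N+:3][S-:6].FC(F)(F)Oc1ccc([C:2]#[N:8])cc1>>C[c:1]1[n:3][s:6][c:2](-c2ccc(OC(F)(F)F)cc2)[n:8]1`.

As drawn, from left to right, this step is a 1,3-dipolar cycloaddition of a nitrile sulfide to a nitrile.

On the left stand two molecules. One is the nitrile sulfide `C[C:1]#[N+:3][S-:6]`, with a triple bond C1-N3 and with S6 bonded to N3 alone. The other is the aryl nitrile `[N:8]#[C:2]c1ccc(OC(F)(F)F)cc1`, with a triple bond N8-C2. On the right stands one molecule, `C[c:1]1[n:3][s:6][c:2](-c2ccc(OC(F)(F)F)cc2)[n:8]1`. It holds a five-membered ring of two carbons, two nitrogens and one sulfur, and its drawing has no formal charges. Two bonds form: C1-N8 joins the methyl-bearing carbon of the nitrile sulfide to the nitrile nitrogen of the partner, and S6-C2 joins the sulfur to the nitrile carbon. No bond breaks as drawn. C1-N3 and N8-C2 are drawn triple on the left; on the right both are ring bonds, and neither is triple there. In the product N8 stands between the two ring carbons, one bearing the methyl group and the other the benzene ring, and S6 has no substituent.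

Only the level of the energy changes: the geometries are those of B3LYP-D3(BJ)/def2-SVP; the energies are electronic, in the gas phase; a reaction energy is the difference between the separate, relaxed molecules of the two sides.

This step's reaction energy reads -47.0 kcal/mol at B3LYP/def2-SVP and -53.8 kcal/mol at B3LYP-D3(BJ)/def2-SVP: the reaction energy shifts by -6.8 kcal/mol.

Among the 61 steps counted for this class, the shift has its median at -7.0 kcal/mol; -7.8 kcal/mol to -5.9 kcal/mol holds eight of ten; this step is among those counted and lies inside that span.

Given a further step of the class, the reaction energy at B3LYP-D3(BJ)/def2-SVP is estimated as the one at B3LYP/def2-SVP less 7.0 kcal/mol, usually to within 1.1 kcal/mol, as far as that span reaches from the median; the margin is on the shift between the two levels alone, not on how accurate either level is.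

For this step the rule yields -47.0 kcal/mol less 7.0 kcal/mol, that is -54.0 kcal/mol; at B3LYP-D3(BJ)/def2-SVP the calculation gives -53.8 kcal/mol; the difference, 0.2 kcal/mol, is inside the margin.

How often such an estimate holds was counted on some computed cases of the class; for further cases it may hold less often.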